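Take the reaction as drawn: `C[S:3]C.FC(F)(F)[C:9](=[O:7])[O:4][OH:6]>>C[S:3](C)=[O:6].FC(F)(F)[C:9]([OH:7])=[O:4]`. What sits at the reacting atoms? On the left you have a sulfide whose sulfur, S3, carries two methyl groups and no oxygen. Beside it stands the peracid, and you read its chain atom by atom. C9 carries the trifluoromethyl group, a double bond to O7 and a single bond to O4; O4 is joined to O6; O6 carries H6 at the end of the chain. The step drawn here, read from left to right, is an oxidation of a sulfide or thiophene at sulfur by a peracid.

Which bonds change? Two form, two break, and two change their order. Begin at sulfur. S3-O6 forms and O6-O4 breaks, so the peroxide link is lost and S3 bears O6 beside its two methyl groups, drawn with a double bond. And what happens to the hydrogen? O6-H6 breaks and H6-O7 forms: H6 leaves the oxygen that passes to sulfur and settles on the oxygen that began as the double-bonded one on C9. Now look at C9 itself. O4-C9 rises to a double bond and C9-O7 drops to a single bond. What does that do to the two oxygens on C9? They trade places: O4 becomes the double-bonded oxygen, and O7 the hydroxyl oxygen of a carboxylic acid that still holds its trifluoromethyl group.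

The geometries come from B3LYP-D3(BJ)/def2-SVP; the barriers, electronic energies in the gas phase, count from the complex of the two partners. The two molecules first bind to a complex that lies 8.0 kcal/mol below them at B3LYP/def2-SVP; from the separated molecules the saddle point stands at 0.7 kcal/mol: the barriers here count from the complex, where the climb starts. The depth of the complex is no sharp number here: in a double-zeta basis close partners borrow each other's basis functions, and that lowers both the complex and the transition state by a few kcal/mol against the separated molecules. +0.5 kcal/mol: by so much this step's barrier moves from B3LYP/def2-SVP, 8.7 kcal/mol, to B3LYP-D3(BJ)/def2-SVP, 9.2 kcal/mol. Of its class 75 steps are computed alike: for them that move has a median of +0.5 kcal/mol, and eight of ten lie between -0.5 kcal/mol and +1.8 kcal/mol: this step lies inside that span. Between B3LYP/def2-SVP and B3LYP-D3(BJ)/def2-SVP the class's median move is small, +0.5 kcal/mol: on a next step of this class computed alike it is the allowance that counts: 1.3 kcal/mol around the barrier at B3LYP/def2-SVP with the median added, as in eight of ten or more of these steps. For this step too the sum came within the allowance: 9.2 kcal/mol, 0.0 kcal/mol from its barrier at B3LYP-D3(BJ)/def2-SVP; with nothing added the two barriers lie 0.5 kcal/mol apart; this step is itself among the 75 steps counted.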